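`COC(=O)[CH:2]=[N+:7]=[N-:8].C1COC([C:1]#[CH:3])O1`

Five atoms make the ring: C2, N7, N8, C1 and C3. I write the step down and read those atoms off it. Here it is as drawn: `COC(=O)[CH:2]=[N+:7]=[N-:8].C1COC([C:1]#[CH:3])O1>>COC(=O)[C@@H:2]1[N:7]=[N:8][C:1](C2OCCO2)=[CH:3]1`.

The step drawn here, read from left to right, is a 1,3-dipolar cycloaddition of a diazo compound to an alkyne.

I take the diazo side now: `COC(=O)[CH:2]=[N+:7]=[N-:8]`. C2 carries one hydrogen and the methyl ester group. N7 sits between C2 and N8. N7 has the formal plus charge and N8, the terminal atom, has the formal minus charge. Next the alkyne: `[CH:3]#[C:1]C1OCCO1`. C1 carries the ring with the two oxygens. C3 is the terminal carbon and carries one hydrogen.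

Then I read the product: `COC(=O)[C@H:2]1[CH:3]=[C:1](C2OCCO2)[N:8]=[N:7]1`. C2 is bonded to C3. N8 is bonded to C1. So two bonds form, C2-C3 and N8-C1, and the ring closes through N7. C2-N7 drops to a single bond. C3-C1 drops to a double bond. C2 now has four single bonds: to its hydrogen, to the ester carbon, to N7 and to C3.

That settles the drawing. What stays open is the path, and I commit to nothing on it yet. I fix my terms now. The level is B3LYP-D3(BJ)/def2-SVP in the gas phase, the energies are given in electronic energy and a barrier is counted from the complex of the two partners, unless something else is named. The charges are IAO charges and the bond orders are of Wiberg's kind, in the IAO basis. The path runs in one stage.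

C2-C3 and N8-C1 are the two bonds to look at along the path. 24% of the way along the stretch of the path in which the bonds change, the electronic energy at B3LYP-D3(BJ)/def2-SVP in the gas phase lies 20.3 kcal/mol above the complex of the two partners; C2-C3 measures 2.32 Å (bond order 0.21), N8-C1 measures 2.35 Å (0.18).

Where does the transition state lie? The transition state is reached at 33% of the stretch of the path in which the bonds change. How high does it stand? The computed climb comes to a barrier of 21.5 kcal/mol in electronic energy above the complex of the two partners at B3LYP-D3(BJ)/def2-SVP in the gas phase. A second level gives a barrier of 22.6 kcal/mol in electronic energy above the complex of the two partners at ωB97M-V/def2-TZVP//B3LYP-D3(BJ)/def2-SVP in the gas phase.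

How far have the two forming bonds come by that point? The two forming bonds have made 28% of their change in bond order at the transition state, on average: by that measure (under 40% early, over 60% late) it is early; where it lies on the way, in per cent of the stretch, is another measure. The carbonyl group on C2 is s-trans at that saddle point, its oxygen on the side of its bond to C2 away from the double bond C2-N7.

C2-C3 and N8-C1 are the pair I read once more. 99% of the way along the stretch of the path in which the bonds change, the electronic energy at B3LYP-D3(BJ)/def2-SVP in the gas phase lies 29.5 kcal/mol below the complex of the two partners; C2-C3 measures 1.53 Å (bond order 0.99), N8-C1 measures 1.53 Å (1.00).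

The path goes on beyond the point at 99% of that stretch: the energy there is still 11.4 kcal/mol above the minimum at the product end of the path. The calculation gives a reaction energy of -40.9 kcal/mol in electronic energy between the minima at the two ends of the path at B3LYP-D3(BJ)/def2-SVP in the gas phase.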